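`[CH2:8]=[O+:3][O-:4].CC(=O)OC[CH:1]=[C:6](C)C`

An acetoxymethyl group and one hydrogen sit on C1 of the alkene in `[CH2:8]=[O+:3][O-:4].CC(=O)OC[CH:1]=[C:6](C)C>>CC(=O)OC[C@@H:1]1[CH2:8][O:3][O:4][C:6]1(C)C`, while C6 carries two methyl groups and C8 of the other partner is a methylene end. The step drawn here, read from left to right, is a 1,3-dipolar cycloaddition of a carbonyl oxide to an alkene. On the left stand two molecules. The carbonyl oxide `[CH2:8]=[O+:3][O-:4]` is an open chain of three heavy atoms, with C8 doubly bonded to O3, a formal positive charge on O3 and a formal negative charge on O4. The alkene `CC(=O)OC[CH:1]=[C:6](C)C` is an acetate ester whose single-bonded ester oxygen is joined through a methylene carbon to C1, and C1 is doubly bonded to C6. The product `CC(=O)OC[C@@H:1]1[CH2:8][O:3][O:4][C:6]1(C)C` is one neutral molecule built on a five-membered ring of three carbon atoms and two neighbouring oxygen atoms. C8-C1 and O4-C6 are the new bonds. C8-O3 drops to a single bond, and C1-C6 drops to a single bond. The formal charges on O3 and O4 are gone. C1 is a defined stereocentre as drawn, and C6 carries no hydrogen. All energies are electronic energies in the gas phase; both levels are run on one set of geometries, from B3LYP-D3(BJ)/def2-SVP; reaction energies are differences between the separate, relaxed molecules of the two sides. From B3LYP-D3(BJ)/def2-SVP to B3LYP-D3(BJ)/def2-TZVP this step's reaction energy goes from -68.7 kcal/mol to -61.4 kcal/mol, a shift of +7.3 kcal/mol. Within the class, over 241 counted steps, the shift has its median at +7.1 kcal/mol; +6.5 kcal/mol to +8.1 kcal/mol holds eight of ten; this step, one of those counted, lies inside that span. As to a further step of the class, add 7.1 kcal/mol to its reaction energy at B3LYP-D3(BJ)/def2-SVP to estimate the one at B3LYP-D3(BJ)/def2-TZVP, give or take 1.0 kcal/mol, that span's farthest reach from its median; the margin tells how well the one level can stand in for the other in this class, not how accurate either is. On this step: -68.7 kcal/mol plus 7.1 kcal/mol gives -61.6 kcal/mol, where B3LYP-D3(BJ)/def2-TZVP gives -61.4 kcal/mol; the two values lie 0.2 kcal/mol apart, inside the margin. This step's reaction energy is better taken from ωB97M-V/def2-TZVP, which on the same geometries gives -73.1 kcal/mol.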